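Before anything is claimed about this step, what do the structures themselves say? The reaction as drawn is `C[C@H:5]1[C:3](c2ccccc2)=[CH:9][CH2:7][S:8]1(=O)=O>>C/[CH:5]=[C:3](\c1ccccc1)[CH:9]=[CH2:7].O=[S:8]=O`. The reactant holds a five-membered ring. C5 carries a methyl group and one hydrogen, and it is bonded to S8 and to C3. C3 carries the phenyl group and is joined to C9 by a double bond. C9 has one hydrogen and is bonded to C7, a methylene carbon that closes the ring at S8. S8 carries two oxygen atoms, each doubly bonded. On the right of the arrow the ring is gone, and S8 stands with its two oxygen atoms in `O=[S:8]=O`. Reading the two sides against each other, C5-S8 breaks and C7-S8 breaks. C5-C3 rises to a double bond, C9-C7 rises to a double bond, and C3-C9 drops to a single bond.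

The step drawn here, read from left to right, is a cheletropic loss of sulfur dioxide from a 3-sulfolene to a diene.

What does that leave open? It leaves open how high the barrier stands, how many stages the path has, where the transition state lies and how the two carbon-sulfur bonds share the work. On these, the structures alone can supply only expectations.

The forecaster reasoned that the substituents would make the two carbon-sulfur bonds unequal. Loosening C5-S8 should build radical or cationic character at C5 that the methyl group and the phenyl ring could spread out, though the forecaster was mistaken about the phenyl ring, which sits on C3, the middle carbon of the allyl unit, and so cannot take up that character. On the forecaster's premise, C7-S8 should get less help from its plain methylene carbon. The forecaster concluded that C5-S8 would change before C7-S8. Both bonds should still go in one concerted stage with a single transition state. That transition state should sit roughly midway along the path. The forecaster reasoned that both bonds would need stretching before the conjugation of the diene was felt. The phenyl and methyl groups should lower the barrier all the same. It guessed a figure for the barrier from these two opposing influences.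

Each of those claims needs a criterion before it can stand, and the criteria have to be defined before any value is read. What follows is electronic energy at B3LYP-D3(BJ)/def2-SVP in the gas phase wherever nothing else is named, with each barrier counted from the minimum at the reactant end of the path. Bond orders are Wiberg bond orders in the IAO basis and charges are IAO charges.

Two things have to be watched at each point of the path: the state of the two carbon-sulfur bonds, and the energy. What do they look like near the start of the stretch in which the bonds change? At 2% of the stretch of the path in which the bonds change the electronic energy at B3LYP-D3(BJ)/def2-SVP in the gas phase is 7.1 kcal/mol above the minimum at the reactant end of the path, with C5-S8 at 1.88 Å (bond order 0.69), C7-S8 at 1.86 Å (0.71).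

The next thing to establish is the location of the saddle point, since no talk of a midway position means anything until it is placed. Where does the transition state lie? The transition state comes at 51% of the stretch of the path in which the bonds change. The blind forecast that the transition state would be central holds: judged by how far the bond changes have come, the transition state is central.

What do the same two bonds look like at that place? At 51% of the stretch of the path in which the bonds change the electronic energy at B3LYP-D3(BJ)/def2-SVP in the gas phase is 19.8 kcal/mol above the minimum at the reactant end of the path, with C5-S8 at 2.20 Å (bond order 0.40), C7-S8 at 2.39 Å (0.31). The point at 51% of that stretch is not the path's end: its energy stands 17.4 kcal/mol above the minimum at the product end of the path. The step as drawn has a reaction energy of 2.4 kcal/mol in electronic energy between the minima at the two ends of the path at B3LYP-D3(BJ)/def2-SVP in the gas phase.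

How high is the climb to the transition state? The calculation gives a barrier of 19.8 kcal/mol in electronic energy above the minimum at the reactant end of the path at B3LYP-D3(BJ)/def2-SVP in the gas phase. Beside it stands a barrier of 32.9 kcal/mol in electronic energy above the minimum at the reactant end of the path at ωB97M-V/def2-TZVP//B3LYP-D3(BJ)/def2-SVP in the gas phase. Now the height. The blind forecast of 31.0 kcal/mol for the barrier in electronic energy above the minimum at the reactant end of the path at B3LYP-D3(BJ)/def2-SVP in the gas phase came out 11.2 kcal/mol too high.

How many stages does the path have? The blind forecast that the path would run in one stage holds: the path has a single stage.

Do the two carbon-sulfur bonds change together or one after the other? A sceptic wants a mark for each bond that can be set side by side on the same scale. C5-S8 reaches half of its change at 52% of the stretch of the path in which the bonds change, and C7-S8 reaches half of its change at 45% of that stretch. The blind forecast that C5-S8 would change before C7-S8 along the path has the numbers leaning against it: they put C7-S8 ahead, though not by enough on every measure for a firm call. On the same geometries the more reliable ωB97M-V/def2-TZVP gives this step a reaction energy of +15.4 kcal/mol.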